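The ring of atoms in which the bonds change is the place to begin, and the reaction as drawn contains it: `CC[N:6]=[N+:2]=[N-:1].COC(=O)C[C:8]#[C:3]C>>CC[n:6]1[n:2][n:1][c:8](CC(=O)OC)[c:3]1C`. At the transition state five atoms stand in that ring: N6, N2 and N1 of the azide, with C3 and C8 of the alkyne. Two bonds form, N6-C3 and N1-C8. As drawn, from left to right, this step is a 1,3-dipolar cycloaddition of an azide to an alkyne.

How high is the barrier at this one saddle point? Which kind of energy does a quoted figure belong to, and from which starting point is it counted? For the discussion that opens here, the level here is ωB97M-V/def2-TZVP//B3LYP-D3(BJ)/def2-SVP in the gas phase and the kind of energy electronic energy, save where another is named; a barrier is measured from the separated molecules.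

The bare electronic energy is the natural opening, and in it the calculation finds a barrier of 20.0 kcal/mol above the separated molecules, in electronic energy at ωB97M-V/def2-TZVP//B3LYP-D3(BJ)/def2-SVP in the gas phase. The first correction to that figure is the zero-point term, which brings a barrier of 20.8 kcal/mol above the separated molecules, in electronic energy with zero-point energy at ωB97M-V/def2-TZVP//B3LYP-D3(BJ)/def2-SVP in the gas phase. Next on the ladder stands a barrier of 20.3 kcal/mol above the separated molecules, in enthalpy at ωB97M-V/def2-TZVP//B3LYP-D3(BJ)/def2-SVP in the gas phase. Then comes a barrier of 33.3 kcal/mol above the separated molecules, in free energy (harmonic, 1 atm) at ωB97M-V/def2-TZVP//B3LYP-D3(BJ)/def2-SVP in the gas phase.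

The treatment of low modes after Grimme places the entropy of each vibration between that of a harmonic oscillator and that of a free rotor, nearer the rotor the softer the vibration, while zero-point energy and enthalpy stay harmonic. That treatment leads to a barrier of 34.0 kcal/mol above the separated molecules, in free energy (low modes after Grimme, 1 atm) at ωB97M-V/def2-TZVP//B3LYP-D3(BJ)/def2-SVP in the gas phase. The standard state remains as the last entry on the ladder. Moving to the other one brings a barrier of 31.4 kcal/mol above the separated molecules, in free energy (harmonic, 1 M) at ωB97M-V/def2-TZVP//B3LYP-D3(BJ)/def2-SVP in the gas phase. Its counterpart with the soft vibrations treated as just described is a barrier of 32.2 kcal/mol above the separated molecules, in free energy (low modes after Grimme, 1 M) at ωB97M-V/def2-TZVP//B3LYP-D3(BJ)/def2-SVP in the gas phase.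

All these counts start at the separated molecules. From where else can the climb be counted? The complex that the two partners form offers a second starting point. Counted from there, the step has a barrier of 23.8 kcal/mol above the complex of the two partners, in electronic energy at ωB97M-V/def2-TZVP//B3LYP-D3(BJ)/def2-SVP in the gas phase. The same starting point carries a barrier of 26.5 kcal/mol above the complex of the two partners, in free energy (harmonic, 1 M) at ωB97M-V/def2-TZVP//B3LYP-D3(BJ)/def2-SVP in the gas phase. As for the spacing of the two zeros, counted from the complex of the two partners the barrier in electronic energy at B3LYP-D3(BJ)/def2-SVP in the gas phase is 5.5 kcal/mol higher than counted from the separated molecules. One caution: in a basis of this size each partner borrows the other's basis functions once the two are close, which lowers the complex and the transition state by a few kcal/mol against the separated molecules (basis-set superposition).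

Where does the step lead? The product is `CCn1nnc(CC(=O)OC)c1C`. The path shows a reaction energy between the minima at the two ends of the path, in electronic energy at ωB97M-V/def2-TZVP//B3LYP-D3(BJ)/def2-SVP in the gas phase that comes to -72.1 kcal/mol. The calculation also reports a reaction energy between the minima at the two ends of the path, in electronic energy at B3LYP-D3(BJ)/def2-SVP in the gas phase that comes to -70.0 kcal/mol.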